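`CO/[CH:2]=[CH:7]/[CH:9]=[CH2:5].C[C:6]([N+](=O)[O-])=[CH2:3]`

Six carbon atoms make up the ring in which the bonds change: C5, C9, C7 and C2 of the diene `C=C/C=C/OC`, and C3 and C6 of its partner `C=C(C)[N+](=O)[O-]`. Written with labels, the step is `CO/[CH:2]=[CH:7]/[CH:9]=[CH2:5].C[C:6]([N+](=O)[O-])=[CH2:3]>>CO[C@H:2]1[CH:7]=[CH:9][CH2:5][C@@:6](C)([N+](=O)[O-])[CH2:3]1`. The drawn structures tell what has to happen. C5-C6 forms and C2-C3 forms, and these two new bonds join the ends of the four-carbon chain to the two alkene carbons. Inside the chain, C5-C9 drops to a single bond and C7-C2 drops to a single bond, while C9-C7 rises to a double bond. In the partner, C6-C3 drops to a single bond. C2 carries the methoxy group; C6 carries both the methyl group and the nitro group. The product `CO[C@H:2]1[CH:7]=[CH:9][CH2:5][C@@:6](C)([N+](=O)[O-])[CH2:3]1` is a cyclohexene with two stereocentres, at C2 and at C6.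

At the saddle point the reacting atoms form a ring of six, and the arrangement located is the endo one. The saddle point and the minima on both sides were optimised at B3LYP-D3(BJ)/def2-SVP; every other level discussed below enters as a single-point energy on those structures.

Two questions remain open once the structures have been read. How high is the barrier of this cycloaddition? And how differently is it stated when other levels evaluate the same set of structures? For the energies a convention is needed: the level is B3LYP-D3(BJ)/def2-SVP in the gas phase and the energies are given in electronic energy, unless something else is named; a barrier is counted from the separated molecules.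

As for the height of the barrier, on the geometries optimised at B3LYP-D3(BJ)/def2-SVP, the saddle point's and those of the minima on both sides, the barrier in electronic energy above the separated molecules in the gas phase comes to 11.8 kcal/mol at B3LYP-D3(BJ)/def2-SVP, 22.6 kcal/mol at B3LYP/6-31G(d), 11.6 kcal/mol at B3LYP-D3(BJ)/6-31G(d), 17.3 kcal/mol at M06-2X/def2-TZVP and 17.8 kcal/mol at ωB97X-D/6-311+G(d,p). What this case shows is limited to these five levels and this one saddle point.

The reaction energies form a separate matter. The geometry's own level yields a reaction energy in electronic energy between the separate, relaxed molecules of the two sides at B3LYP-D3(BJ)/def2-SVP in the gas phase that comes to -41.5 kcal/mol. Next in the sequence stands a reaction energy in electronic energy between the separate, relaxed molecules of the two sides at B3LYP/6-31G(d)//B3LYP-D3(BJ)/def2-SVP in the gas phase that comes to -31.2 kcal/mol. With the dispersion-corrected counterpart one obtains a reaction energy in electronic energy between the separate, relaxed molecules of the two sides at B3LYP-D3(BJ)/6-31G(d)//B3LYP-D3(BJ)/def2-SVP in the gas phase that comes to -41.3 kcal/mol. The fourth entry is a reaction energy in electronic energy between the separate, relaxed molecules of the two sides at M06-2X/def2-TZVP//B3LYP-D3(BJ)/def2-SVP in the gas phase that comes to -41.2 kcal/mol, and the fifth is a reaction energy in electronic energy between the separate, relaxed molecules of the two sides at ωB97X-D/6-311+G(d,p)//B3LYP-D3(BJ)/def2-SVP in the gas phase that comes to -44.7 kcal/mol.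

There remain the shifts of the barrier against the geometry's own level, taken in the same sequence. In electronic energy in the gas phase, the change from B3LYP-D3(BJ)/def2-SVP to B3LYP/6-31G(d)//B3LYP-D3(BJ)/def2-SVP raises the barrier, counted from the separated molecules, by 10.8 kcal/mol. In electronic energy in the gas phase, the change from B3LYP-D3(BJ)/def2-SVP to B3LYP-D3(BJ)/6-31G(d)//B3LYP-D3(BJ)/def2-SVP moves the barrier, counted from the separated molecules, by 0.2 kcal/mol, which counts as about the same. In electronic energy in the gas phase, the change from B3LYP-D3(BJ)/def2-SVP to M06-2X/def2-TZVP//B3LYP-D3(BJ)/def2-SVP raises the barrier, counted from the separated molecules, by 5.5 kcal/mol. In electronic energy in the gas phase, the change from B3LYP-D3(BJ)/def2-SVP to ωB97X-D/6-311+G(d,p)//B3LYP-D3(BJ)/def2-SVP raises the barrier, counted from the separated molecules, by 6.0 kcal/mol.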